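`c1ccc([N+:3](=[CH2:7])[O-:6])cc1.N#CC[CH:2]=[CH2:9]>>N#CC[C@H:2]1[CH2:7][N:3](c2ccccc2)[O:6][CH2:9]1`

`CC[N+:3](=[CH2:7])[O-:6].N#CC[CH:2]=[CH2:9]>>CC[N:3]1[CH2:7][C@@H:2](CC#N)[CH2:9][O:6]1`

One class holds both reactions shown: taken from left to right as drawn, either one is a 1,3-dipolar cycloaddition of a nitrone to an alkene.

The single change between the two reactions is the group on N3: a phenyl group in the phenyl member, an ethyl group in the ethyl member. On the left-hand side of each reaction stand two molecules. One is the nitrone, in which N3 carries that group, a formal positive charge, a double bond to the methylene carbon C7 and a single bond to O6, which carries a formal negative charge. The other, identical in the two members, is an alkene with a cyanomethyl group on C2 and a double bond from C2 to the terminal methylene carbon C9. On the right-hand side of each reaction stands one neutral molecule with a ring of five atoms, running N3, C7, C2, C9, O6 and closing through the bond from O6 to N3. Two bonds are new there: C7-C2 and O6-C9. C7-N3 drops to a single bond, and C2-C9 drops to a single bond; the formal charges on N3 and O6 are gone. The varied group is bonded directly to N3, an atom whose bonds change, on the left-hand side as a substituent of the nitrone and on the right-hand side as a substituent of the ring nitrogen.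

A reaction energy is, for both members, the difference between the separate, relaxed molecules of the two sides, left-hand side subtracted from right-hand side; reaction energies are ranked with their signs, the more negative being the lower, and not ranked at 1.0 kcal/mol or less apart; the four reaction energies are electronic energies, computed for the gas phase; at neither level is a structure relaxed again: reactants and products stand as optimised at B3LYP-D3(BJ)/def2-SVP. At B3LYP/def2-SVP, -29.1 kcal/mol is computed as the reaction energy of the phenyl member, -24.5 kcal/mol as that of the ethyl member, so that the phenyl member lies 4.6 kcal/mol lower. For the reaction energy at B3LYP-D3(BJ)/def2-SVP the calculation returns -37.2 kcal/mol for the phenyl member and -30.4 kcal/mol for the ethyl member: the phenyl member is lower in reaction energy by 6.8 kcal/mol. The difference, the ethyl member's reaction energy less the phenyl member's, is what a formal exchange would cost or give: the ethyl member's reaction forwards together with the phenyl member's backwards. The shifts from B3LYP/def2-SVP to B3LYP-D3(BJ)/def2-SVP are -8.1 kcal/mol (the phenyl member) and -5.9 kcal/mol (the ethyl member); the difference reads +4.6 kcal/mol at B3LYP/def2-SVP and +6.8 kcal/mol at B3LYP-D3(BJ)/def2-SVP and so changes by 2.2 kcal/mol. For this class the count runs over 542 pairs, which draw on 654 reactions: 0.6 kcal/mol is the median size of a difference's change, 7.2 kcal/mol that of a reaction energy's shift; in eight pairs out of ten the change is 1.2 kcal/mol or less; a lower member is named at B3LYP/def2-SVP in 382 pairs; at B3LYP-D3(BJ)/def2-SVP that member stays lower in 344, gives way in 2, and the call is too close in 36; the pairs counted for the class include this pair. Looking ahead to the next pair of this class, the difference at B3LYP/def2-SVP is kept as the estimate at B3LYP-D3(BJ)/def2-SVP, with 1.2 kcal/mol either way covering eight cases out of ten; of the 382 ranked pairs the ranking survives in 344; a difference changes by 0.6 kcal/mol in the median, a reaction energy on its own shifts by 7.2 kcal/mol: at least twice as much; the 1.2 kcal/mol reflects how the differences scatter, not how accurate either level is. This pair: a change of 2.2 kcal/mol in the difference, outside the 1.2 kcal/mol that covers eight pairs in ten; and the phenyl member keeps the lower reaction energy from B3LYP/def2-SVP to B3LYP-D3(BJ)/def2-SVP.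

How often such an estimate holds was counted on some computed cases of the class; for further cases it may hold less often.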